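Exam question: what does the step `Clc1ccccc1[N:4]=[N+:9]=[N-:2].FC(F)(F)OC[C:3]#[CH:7]>>FC(F)(F)OC[c:3]1[n:4](-c2ccccc2Cl)[n:9][n:2][cH:7]1` do, bond by bond, from the two partners on the left to the ring on the right?

Start with the azide. Its chain runs N4, N9, N2. N4 carries the benzene ring, and the ring carbon next to the one bonded to N4 carries a chlorine atom. N9, in the middle of the chain, has a formal positive charge, and N2, at the free end, has a formal negative charge. Now the alkyne. C3 and C7 are joined by the triple bond. C7 is the terminal carbon and carries a hydrogen atom. C3 carries a methylene group, and that methylene group is bonded to an oxygen atom, which in turn bears the trifluoromethyl group.

The drawing on the right shows what must change. Two new bonds form: N4-C3 and N2-C7. C3-C7 is drawn triple on the left and stands as a ring bond on the right. The product is drawn with a five-membered ring of three nitrogen atoms and two carbon atoms. The chlorinated benzene ring stays on N4 and the side chain stays on C3, so these two groups end up on neighbouring ring atoms.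

The step drawn here, read from left to right, is a 1,3-dipolar cycloaddition of an azide to an alkyne.

Here the level is B3LYP-D3(BJ)/def2-SVP in the gas phase, energies are told in electronic energy and a barrier is measured from the complex of the two partners, save where something else is named. Charges are IAO charges and bond orders are Wiberg bond orders in the IAO basis. The path has a single stage.

On the climb, the atoms to watch are N4 with C3 and N2 with C7. Once 26% of the stretch of the path in which the bonds change lies behind, the electronic energy at B3LYP-D3(BJ)/def2-SVP in the gas phase has come to 18.3 kcal/mol above the complex of the two partners; N4-C3 measures 2.29 Å (bond order 0.20), N2-C7 measures 2.14 Å (0.27).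

Where does the transition state lie? 31% of the stretch of the path in which the bonds change lies before the transition state.

How far have the bond changes come there? Judged by how far the bond changes have come at the transition state, 23% on average (under 40% early, over 60% late), the transition state is early; the per cent of the stretch says where it lies on the way, which is another measure.

How high does the path reach? The calculated step has an 18.6 kcal/mol barrier at B3LYP-D3(BJ)/def2-SVP in the gas phase, in electronic energy, above the complex of the two partners, and beside it stands a 21.6 kcal/mol barrier at ωB97M-V/def2-TZVP//B3LYP-D3(BJ)/def2-SVP in the gas phase, in electronic energy, above the complex of the two partners.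

Then the path runs on. The atoms to watch are still N4 with C3 and N2 with C7, now as members of the new ring. Once 98% of the stretch of the path in which the bonds change lies behind, the electronic energy at B3LYP-D3(BJ)/def2-SVP in the gas phase has come to 49.0 kcal/mol below the complex of the two partners; N4-C3 measures 1.47 Å (bond order 1.14), N2-C7 measures 1.38 Å (1.29).

The path goes on beyond the point at 98% of that stretch: the energy there is still 15.4 kcal/mol above the minimum at the product end of the path. The calculation gives a reaction energy of -64.4 kcal/mol at B3LYP-D3(BJ)/def2-SVP in the gas phase, in electronic energy, between the minima at the two ends of the path.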